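`CN(C)C(=O)[C@H:8]1[CH2:1][C:7](=O)[N:5]1C`

The bonds in question are C1-C7, C8-N5, C1-C8 and N5-C7, each between labelled atoms of the reaction `CN(C)C(=O)[C@H:8]1[CH2:1][C:7](=O)[N:5]1C>>CN(C)C(=O)[CH:8]=[CH2:1].C[N:5]=[C:7]=O`. As drawn, from left to right, this step is a [2+2] cycloreversion of a beta-lactam to an alkene and an isocyanate.

The reactant `CN(C)C(=O)[C@H:8]1[CH2:1][C:7](=O)[N:5]1C` is built around a four-membered ring of two neighbouring carbons, a carbonyl carbon and a nitrogen. Around the ring the sequence runs C8, C1, C7, N5 and back to C8, and the four labelled bonds are the four bonds of this ring. C7 is the ring carbonyl carbon, with its oxygen outside the ring, and C7 and N5 make up the amide linkage of the beta-lactam. N5 carries a methyl group and no hydrogen. C1 is a methylene carbon with two hydrogens and no other substituent. C8 carries one hydrogen and the dimethylamide group, attached through that group's carbonyl carbon, and C8 is the one stereocentre of the reactant. The nitrogen of the dimethylamide group bears two methyl groups, and every bond of that group lies outside the ring and off the list of changes. The reactant and both products carry no formal charges.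

Two ring bonds that share no atom break: C1-C7 and C8-N5. The remaining two ring bonds each rise to a double bond, C1-C8 and N5-C7. One molecule thus gives two, and the ring is gone. In the alkene `[CH2:1]=[CH:8]C(=O)N(C)C`, the new double bond joins a terminal methylene, C1, to C8, which bears its hydrogen and the dimethylamide group, and this product has no stereocentre. In the isocyanate `C[N:5]=[C:7]=O`, N5 bears its methyl group and a new double bond to C7, and C7 bears double bonds to N5 and to its oxygen.

B3LYP-D3(BJ)/def2-SVP for energies, geometries and harmonic frequencies alike, an ideal gas at 298.15 K and 1 atm; in this class one molecule passes through the saddle point, and barriers count from the reactant at its lowest located minimum. From electronic to Gibbs free energy a barrier adds three changes: zero-point energy, thermal enthalpy, and entropy times minus the temperature. A correction of -3.7 kcal/mol leads from 55.6 kcal/mol in electronic energy to 51.9 kcal/mol in free energy. By itself the entropy term is -1.1 kcal/mol: on one molecule's way to the saddle point, translation and nearly all rotation stay as they were. 43 reactions counted for the class: a median correction of -3.8 kcal/mol, four in five between -4.8 kcal/mol and -2.3 kcal/mol; here it lies inside that range. What to try on a further reaction of the class: take off 3.8 kcal/mol, allow a margin of 1.5 kcal/mol; at least four cases in five stayed inside that. 55.6 kcal/mol less 3.8 kcal/mol leaves 51.8 kcal/mol; computed: 51.9 kcal/mol; the gap, 0.1 kcal/mol, lies inside the margin.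

How often such an estimate holds was counted on some computed cases of the class; for further cases it may hold less often.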